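The question is how high the barrier of the step `CC(C)(C)/[CH:2]=[O+:5]/[BH-:3](C)C>>CC(C)(C)[CH2:2][O:5][B:3](C)C` is, and what that figure depends on.

C2 carries a tert-butyl group and one hydrogen, and it is drawn double-bonded to O5, which bears a formal positive charge. O5 is also bound to B3, which bears a formal negative charge, two methyl groups and H3. Across the arrow, H3-C2 forms and B3-H3 breaks, while C2-O5 drops to a single bond and the formal charges vanish. The step drawn here, read from left to right, is a hydride shift from boron to carbon in the Lewis adduct of a borane and a carbonyl compound.

The forecaster pictured the hydride moving through a four-center arrangement. The forecaster reasoned that boron on O5 left C2 strongly electrophilic. It reasoned that the hydride had a short distance to travel and that this should favour an easy shift. The forecaster thought the tert-butyl group would slow the delivery slightly. The forecaster judged that the two methyl groups would make boron a weaker Lewis acid and the hydride somewhat more nucleophilic. The forecaster assumed the starting adduct to be weakly bound.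

For the energy of the step, one would expect the bond types to decide. The forecaster argued that a weak boron-hydrogen bond and a carbon-oxygen pi bond would give way to a strong carbon-hydrogen bond and a very strong boron-oxygen single bond. The forecaster expected the charge separation to disappear as well, and that should send the step steeply downhill.

Now to the calculation, and first to its convention: what follows is electronic energy at ωB97M-V/def2-TZVP on geometries from B3LYP-D3(BJ)/def2-SVP in the gas phase wherever nothing else is named, with each barrier counted from the reactant at its lowest located minimum. The hydride shift then faces a barrier in electronic energy above the reactant at its lowest located minimum at ωB97M-V/def2-TZVP//B3LYP-D3(BJ)/def2-SVP in the gas phase that comes to 11.9 kcal/mol. The blind forecast of 12.0 kcal/mol for the barrier in electronic energy above the reactant at its lowest located minimum at ωB97M-V/def2-TZVP//B3LYP-D3(BJ)/def2-SVP in the gas phase was 0.1 kcal/mol too high, which counts as a hit.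

Next comes the starting point of the count. The left of the arrow shows a single species, `C[BH-](C)/[O+]=C/C(C)(C)C`. The path itself begins at a minimum of its own, and from there the calculation gives a barrier in electronic energy above the minimum at the reactant end of the path at ωB97M-V/def2-TZVP//B3LYP-D3(BJ)/def2-SVP in the gas phase that comes to 11.9 kcal/mol.

The level of theory is the remaining question. Keeping the structures of the saddle point and of the minima on both sides as B3LYP-D3(BJ)/def2-SVP gave them, the barrier in electronic energy above the reactant at its lowest located minimum in the gas phase is 12.7 kcal/mol at B3LYP-D3(BJ)/def2-SVP, 12.5 kcal/mol at B3LYP-D3(BJ)/def2-TZVP, 12.3 kcal/mol at ωB97X-D/def2-SVP, 11.8 kcal/mol at ωB97X-D/def2-TZVP and 11.9 kcal/mol at ωB97M-V/def2-TZVP. Taking the shifts one at a time, going from B3LYP-D3(BJ)/def2-SVP to B3LYP-D3(BJ)/def2-TZVP//B3LYP-D3(BJ)/def2-SVP, in electronic energy in the gas phase, moves the barrier, counted from the reactant at its lowest located minimum, by 0.2 kcal/mol, which counts as about the same. The second shift reads across to another functional: going from B3LYP-D3(BJ)/def2-SVP to ωB97X-D/def2-SVP//B3LYP-D3(BJ)/def2-SVP, in electronic energy in the gas phase, moves the barrier, counted from the reactant at its lowest located minimum, by 0.4 kcal/mol, which counts as about the same. The third changes functional and basis set in one move: going from B3LYP-D3(BJ)/def2-SVP to ωB97X-D/def2-TZVP//B3LYP-D3(BJ)/def2-SVP, in electronic energy in the gas phase, moves the barrier, counted from the reactant at its lowest located minimum, by 0.9 kcal/mol, which counts as about the same.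

That leaves the place where the step leads, the alkoxyborane `CB(C)OCC(C)(C)C`. The path ends with a -44.5 kcal/mol reaction energy in electronic energy between the minima at the two ends of the path at ωB97M-V/def2-TZVP//B3LYP-D3(BJ)/def2-SVP in the gas phase. The two sides as separate molecules show a -44.5 kcal/mol reaction energy in electronic energy between the separate, relaxed molecules of the two sides at ωB97M-V/def2-TZVP//B3LYP-D3(BJ)/def2-SVP in the gas phase. The level of the geometries yields a -44.3 kcal/mol reaction energy in electronic energy between the minima at the two ends of the path at B3LYP-D3(BJ)/def2-SVP in the gas phase. The blind forecast of -38.0 kcal/mol for the reaction energy in electronic energy between the separate, relaxed molecules of the two sides at ωB97M-V/def2-TZVP//B3LYP-D3(BJ)/def2-SVP in the gas phase was 6.5 kcal/mol too high.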